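Look at `C=[C:1](C[C:5](O)=[O:8])[CH:7](O)[OH:6]` the way the forecaster did, with nothing but the drawing in front of you. The forecaster pictured C1 exchanging one carbon partner for another. What has to happen on the drawing? C7-C1 breaks and C5-C1 forms, so a three-membered ring closes in `C=[C:1]1C[C:5]1(O)[OH:8]`. The proton H6 moves as well: O6-H6 breaks and O8-H6 forms, and C7 departs in `O[CH:7]=[O:6]`. The reacting atoms C1, C7, O6, H6, O8 and C5 form a ring of six atoms at the transition state.

How did the reasoning go on from there? The forecaster reasoned that the carboxyl carbon would be a poor partner for an alkene carbon of little nucleophilic character. It reasoned that the departing carbon would find only moderate support as it took on carbonyl character. The forecaster judged that the small ring with its two hydroxyl groups and its exocyclic double bond would be costly, and that the acid carbonyl would be given up as well. The products were expected to lie well above the reactant, so the transition state should look like them. From this the forecaster concluded that the barrier would be high, above that of an ordinary fragmentation of this kind. The forming carbon-carbon bond was expected to be fairly compressed, and the breaking bond from oxygen to hydrogen was expected to be stretched, with the proton closer to its new oxygen than to its old one.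

Now you can turn to the optimised structures, and geometry comes before energy. Where does the new ring bond stand? The saddle point has C5-C1 at 1.80 Å at the transition state, on the way to C5-C1 at 1.47 Å at the product end of the path. On that distance, the blind forecast of 2.05 Å for C5-C1 at the transition state is 0.25 Å longer than the calculated value. And the bond that C1 gives up? It starts with C7-C1 at 1.52 Å at the reactant end of the path and reaches C7-C1 at 2.15 Å at the transition state. Next you ask about the proton. The reactant minimum has O6-H6 at 0.97 Å at the reactant end of the path, and the saddle point shows O6-H6 at 1.40 Å at the transition state. The forecast of 1.25 Å for O6-H6 is 0.15 Å shorter than the calculated value and counts as a hit. On the receiving side the calculation finds O8-H6 at 1.05 Å. The vibration that carries the molecule over the top has a single imaginary frequency of 717i cm-1, and of the stretching of the four forming and breaking bonds in the imaginary mode, O6-H6 makes up 36%.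

How high is the climb? One convention before the number: what follows is electronic energy at ωB97M-V/def2-TZVP on geometries from B3LYP-D3(BJ)/def2-SVP in the gas phase wherever nothing else is named, with each barrier counted from the minimum at the reactant end of the path. The step has a 42.7 kcal/mol reaction energy in electronic energy between the minima at the two ends of the path at ωB97M-V/def2-TZVP//B3LYP-D3(BJ)/def2-SVP in the gas phase. To get over the top, the molecule faces an 82.0 kcal/mol barrier in electronic energy above the minimum at the reactant end of the path at ωB97M-V/def2-TZVP//B3LYP-D3(BJ)/def2-SVP in the gas phase. For the height, the blind forecast of 52.0 kcal/mol for the barrier in electronic energy above the minimum at the reactant end of the path at ωB97M-V/def2-TZVP//B3LYP-D3(BJ)/def2-SVP in the gas phase lies 30.0 kcal/mol under the calculated value.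

How far have the bonds come at the top? A word on the measure: bond orders are Wiberg bond orders in the IAO basis and charges are IAO charges, at B3LYP-D3(BJ)/def2-SVP. For the two bonds to carbon, C5-C1 stands at 54% of its change in bond order at the transition state, and C7-C1 stands at 64% of its change in bond order. For the two bonds to the proton, O8-H6 stands at 77% of its change in bond order, and O6-H6 stands at 76% of its change in bond order. Over the whole set, the four forming and breaking bonds have made 68% of their change in bond order on average. As to where the saddle point lies along the path, the blind forecast that the transition state would be late holds: the saddle point is late.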